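`N[CH:5](N)[NH:4][CH:1]=O`

Read the drawing from the middle outward. C5 is a saturated carbon with four single bonds: to two amino groups, to the hydrogen H5 and to N4. N4 carries one hydrogen of its own and links C5 to C1. C1 is the carbon of a formyl group, with a double bond to oxygen and a hydrogen of its own. The reaction as drawn is `N[CH:5](N)[NH:4][CH:1]=O>>N[C:5](N)=[NH:4].O=[CH2:1]`. A class means here the same pattern of bonds that form, break or change their order, between the same elements; its members are steps of two public data sets, computed anew.

One molecule goes in and two come out. The starting material is a formamide with N4 as its nitrogen, and the carbon on that nitrogen, C5, is the one that bears the two amino groups. All the changes lie among four atoms: C1, N4, C5 and H5. Two bonds break and one forms. The C5-H5 bond breaks, H5 moves across to the formyl carbon, and the new C1-H5 bond forms. The N4-C1 bond breaks in the same step, and this parts the formyl carbon from the nitrogen. The C5-N4 bond rises to a double bond. At the saddle point the reacting atoms form a ring of four atoms. The two amino groups stay on C5 as drawn, and the carbon-oxygen double bond at C1 stays a double bond as drawn.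

The two products are guanidine and formaldehyde. In guanidine, C5 now bears a double bond to N4, which keeps its hydrogen. In formaldehyde, C1 now bears two hydrogens and its oxygen.

Both barriers are electronic energies in the gas phase, counted from the minimum at the reactant end of the path, on geometries from B3LYP-D3(BJ)/def2-SVP. From B3LYP/def2-SVP to B3LYP-D3(BJ)/def2-SVP this step's barrier goes from 56.2 kcal/mol to 55.4 kcal/mol: by -0.8 kcal/mol. For that change the class's median is -0.3 kcal/mol over 86 steps computed alike; eight of ten lie between -0.7 kcal/mol and +0.2 kcal/mol; this step lies under the lower end of that span. The class's median move, -0.3 kcal/mol, is small: what counts on a next step of this class computed alike is the allowance: the barrier at B3LYP/def2-SVP with the median added came within 0.5 kcal/mol of the barrier at B3LYP-D3(BJ)/def2-SVP in eight of ten or more of these steps. This step's own sum, 55.9 kcal/mol, misses its barrier at B3LYP-D3(BJ)/def2-SVP by 0.5 kcal/mol: within the allowance; the allowance is the longer of the span's two sides, so a step beyond the span's nearer end can still lie within the allowance; without the median added the miss is 0.8 kcal/mol; this step is one of the 86 steps counted.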